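The question: for the step `C1CC1/[CH:6]=[CH:9]/[CH:2]=[CH2:5].O=C[C:1](F)=[CH2:3]>>O=C[C@:1]1(F)[C@@H:6](C2CC2)[CH:9]=[CH:2][CH2:5][CH2:3]1`, what do the barrier and the reaction energy come to at each of three levels on the same optimised structures?

Two bonds have to be made: C5-C3 forms and C6-C1 forms. No bond is broken outright: C3-C1 drops to a single bond, as do C5-C2 and C9-C6, while C2-C9 rises to a double bond. C6 carries the cyclopropyl group of the diene `[CH2:5]=[CH:2]/[CH:9]=[CH:6]/C1CC1`, and C1 carries the fluorine and the formyl group of `C=C(F)C=O`. The product `O=C[C@@:1]1(F)[CH2:3][CH2:5][CH:2]=[CH:9][C@@H:6]1C1CC1` holds a new six-membered ring, and C2-C9 is its double bond.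

The step drawn here, read from left to right, is a Diels-Alder reaction.

At the saddle point the reacting atoms form a ring of six atoms. The transition state is exo, with the formyl group as reference, and s-cis at the carbonyl group on C1. This saddle point and the minima on both sides were optimised at B3LYP-D3(BJ)/def2-SVP; every other level is a single point on those structures.

Three things are open. How high is the saddle point? What does the dispersion term contribute to that height? What does a different functional with a different basis set give?

Here the level is B3LYP-D3(BJ)/def2-SVP in the gas phase, energies are told in electronic energy and a barrier is measured from the separated molecules, save where something else is named. For the climb from the two molecules to the saddle point, the calculation gives a barrier that comes to 7.9 kcal/mol above the separated molecules, in electronic energy at B3LYP-D3(BJ)/def2-SVP in the gas phase. The step as a whole carries a -45.1 kcal/mol reaction energy between the separate, relaxed molecules of the two sides, in electronic energy at B3LYP-D3(BJ)/def2-SVP in the gas phase.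

Next comes the level that leaves out the dispersion term and keeps the basis set. On the same structures the saddle point stands at a barrier that comes to 17.5 kcal/mol above the separated molecules, in electronic energy at B3LYP/def2-SVP//B3LYP-D3(BJ)/def2-SVP in the gas phase. The step as a whole now carries a -35.6 kcal/mol reaction energy between the separate, relaxed molecules of the two sides, in electronic energy at B3LYP/def2-SVP//B3LYP-D3(BJ)/def2-SVP in the gas phase. At B3LYP-D3(BJ)/def2-SVP, in electronic energy, the D3(BJ) dispersion term lowers the barrier, counted from the separated molecules, by 9.6 kcal/mol.

The remaining level differs in both functional and basis set. Its single points place the saddle point at a barrier that comes to 9.2 kcal/mol above the separated molecules, in electronic energy at PBE0-D3(BJ)/def2-TZVP//B3LYP-D3(BJ)/def2-SVP in the gas phase. For the step as a whole they give a -48.3 kcal/mol reaction energy between the separate, relaxed molecules of the two sides, in electronic energy at PBE0-D3(BJ)/def2-TZVP//B3LYP-D3(BJ)/def2-SVP in the gas phase. In electronic energy in the gas phase, the change from B3LYP-D3(BJ)/def2-SVP to PBE0-D3(BJ)/def2-TZVP//B3LYP-D3(BJ)/def2-SVP raises the barrier, counted from the separated molecules, by 1.3 kcal/mol.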